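Question: which bonds have to be made and broken, and between which labelled atoms, in the step `CO[C:2]1=[N:6][C@@H:9](c2ccc(Br)cc2)[CH2:4]1>>CO[C:2](/[N:6]=[CH:9]/c1ccc(Br)cc1)=[CH2:4]`?

The step drawn here, read from left to right, is a four-electron ring opening of a 1-azetine.

The bond to be broken is C4-C9, a single bond of the ring. No pair of atoms that is unbonded in the reactant has to be joined. The bonds to be made are double bonds on atom pairs that are already bonded: C4-C2 rises to a double bond, and N6-C9 rises to a double bond. In the same step C2-N6 drops to a single bond. One bond therefore breaks and three change their order.

The reactant is a ring of four atoms, running C2, N6, C9, C4 and back to C2, with its one ring double bond between C2 and N6. C2 bears a methoxy group outside the ring, joined through oxygen. N6 carries nothing beyond its two ring neighbours. C9 is a stereocentre, drawn with one defined configuration: besides its ring bonds to N6 and C4 it bears one hydrogen and a phenyl ring with bromine in the para position. C4 is a ring methylene between C2 and C9.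

The product is an open chain in which the ring of C2, N6, C9 and C4 no longer exists. What is new in it is a terminal methylene at C4, double-bonded to C2, which keeps the methoxy group, and an imine unit at the other end, in which C9 keeps its hydrogen and its bromophenyl group and is no longer a stereocentre.

In this class one molecule passes through the saddle point; level, geometries and harmonic frequencies: B3LYP-D3(BJ)/def2-SVP, gas phase; both barriers count from the reactant at its lowest located minimum.

Zero-point energy is what a molecule's vibrations keep at absolute zero; a barrier takes in its change from starting point to saddle point.

The barrier goes from 28.6 kcal/mol in electronic energy to 26.8 kcal/mol with zero-point energy: by -1.8 kcal/mol.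

In the 329 reactions counted for this class the median correction is -1.8 kcal/mol, four in five from -2.1 kcal/mol to -1.5 kcal/mol.

A margin of 0.3 kcal/mol around the electronic barrier less 1.8 kcal/mol took in at least four in five of these reactions: keep it for a further reaction.

For this reaction the median correction gives 26.8 kcal/mol, the computed barrier 26.8 kcal/mol: a gap of 0.0 kcal/mol, inside the margin.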